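Student: How high is the barrier when water meets this cumulated chain, and how close did a forecast from the bare structures come?

Tutor: Let us start with what the forecaster had in front of it. The forecaster saw the drawn structures, the bonds that change, the level and the medium, and it saw no number from the calculation. You can put yourself in the same place, so here is the drawing: `C=[C:8](N)[N:7]=[C:6]=N.[OH2:9]>>[H]/N=[C:6](\[NH:7][OH:9])[C:8](=C)N`. Partner A is `C=[C:8](N)[N:7]=[C:6]=N`, which bears C6, N7 and C8, and partner B is `[OH2:9]`, which bears H9 and O9.

Read the two sides against each other before anything else. Three bonds form: C6-C8, N7-H9 and N7-O9. Two break: N7-C8 and O9-H9. N7-C6 drops to a single bond. So C8 moves from N7 onto C6, and the oxygen and one hydrogen of water both end up on N7. All of this is one step, with one saddle point to find.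

Now follow the forecaster's thinking. The forecaster reasoned that oxygen would be a poor nucleophile toward nitrogen. It reasoned that N7 would have to accept an oxygen and a proton while losing a carbon. The forecaster pictured C8 swinging from N7 to C6 through a bridged arrangement. The forecaster thought that the groups on C8 could ease this migration somewhat. It also thought that the terminal nitrogen on C6 could take up electron density and help a little. The forecaster concluded that the step should be expensive, and it put a figure on that cost.

Next it turned to the saddle point itself. The forecaster expected N7-C8 to be stretched but not cleaved, with the carbon still bridging N7 and C6. It expected the proton on its way from O9 to N7 to be caught in mid-course. The forecaster assumed that bond making and bond breaking would progress together. It judged that the product should bring no great drive either way. The forecaster inferred that the transition state should sit near the middle of the path.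

Now we can open the calculation, beginning with the height of the step. One convention comes first: barriers are counted from the complex of the two partners; unless something else is named they are given in electronic energy, in the gas phase, at ωB97M-V/def2-TZVP//B3LYP-D3(BJ)/def2-SVP. The calculation gives a barrier of 83.6 kcal/mol in electronic energy above the complex of the two partners at B3LYP-D3(BJ)/def2-SVP in the gas phase. A second figure is a barrier of 92.3 kcal/mol in electronic energy above the complex of the two partners at M06-2X/def2-TZVP//B3LYP-D3(BJ)/def2-SVP in the gas phase. The figure to carry forward is a barrier of 87.4 kcal/mol in electronic energy above the complex of the two partners at ωB97M-V/def2-TZVP//B3LYP-D3(BJ)/def2-SVP in the gas phase. The blind forecast of 52.0 kcal/mol for the barrier in electronic energy above the complex of the two partners at ωB97M-V/def2-TZVP//B3LYP-D3(BJ)/def2-SVP in the gas phase lies 35.4 kcal/mol under the calculated value.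

What goes into that height? Bringing each partner to its shape at the saddle point has a price, and the electronic distortion energy of partner A at B3LYP-D3(BJ)/def2-SVP in the gas phase, 81.7 kcal/mol, is larger than that of partner B, 15.2 kcal/mol. The contact between the two brings an electronic interaction energy of -25.8 kcal/mol between the two distorted partners at the transition state at B3LYP-D3(BJ)/def2-SVP in the gas phase. The frontier orbitals belong here as well: the gap from the HOMO of partner A to the LUMO of partner B at B3LYP-D3(BJ)/def2-SVP, 7.0 eV, is smaller than the gap from the HOMO of partner B to the LUMO of partner A at B3LYP-D3(BJ)/def2-SVP, 7.6 eV.

Now the geometry, taken one bond at a time. The bond N7-C8 breaks in this step, so we look at it first. The optimised structures have N7-C8 at 1.40 Å at the reactant end of the path and N7-C8 at 2.30 Å at the transition state. The forecast of 2.00 Å for N7-C8 is 0.30 Å shorter than the calculated value. The new attachment of the migrating carbon gives C6-C8 at 1.51 Å and C6-C8 at 1.50 Å at the product end of the path.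

Then comes the hydrogen, which starts on O9 and ends on N7. On the oxygen side the path holds O9-H9 at 0.98 Å at the reactant end of the path and O9-H9 at 1.16 Å at the transition state. The oxygen on N7 gives N7-O9 at 1.89 Å and N7-O9 at 1.40 Å at the product end of the path. On the nitrogen side the path holds N7-H9 at 1.02 Å and N7-H9 at 1.22 Å at the transition state. The forecast of 1.30 Å for N7-H9 is 0.08 Å longer than the calculated value and counts as a hit.

That leaves the look of the saddle point as a whole. The charges are IAO charges and the bond orders are of Wiberg's kind, in the IAO basis, at B3LYP-D3(BJ)/def2-SVP. The old double bond shows an N7-C6 bond order of 1.22 at the transition state. For the two bonds that break, the bond order of O9-H9 at the transition state, 0.42, is larger than that of N7-C8, 0.06. The path runs in two stages through a single transition state, with no minimum between them. Along the path N7-C8 and C6-C8 change together, and along the path N7-C8 changes before N7-O9. In numbers, N7-C8 has made 95% of its change in bond order at the transition state, and C6-C8 has made 94% of its change in bond order. For the oxygen, N7-O9 has made 66% of its change in bond order. For the hydrogen, N7-H9 has made 50% of its change in bond order, and O9-H9 has made 48% of its change in bond order. The guess that bond making and bond breaking would progress together holds within the carbon shift and within the hydrogen transfer, but not between them: the carbon shift runs well ahead. The several forming and breaking bonds have made 71% of their change in bond order on average. The blind forecast that the transition state would be central does not hold: the saddle point is late.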